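How high is the barrier for `CO[C:5]1=[C:3](C=O)[C@H:4]2CC[C@@H:2]1[C:9]2=[O:1]>>CO[C:5]1=[CH:2]CC[CH:4]=[C:3]1C=O.[C-:9]#[O+:1]`, and what does its transition state look like?

Let us begin with what a forecaster had in hand before any calculation. It had the structures, the bonds that change, the level and the medium. It had no energy, no length and no bond order from the calculation. You are in the same position as you read the drawing, so let us go through it patiently.

The step drawn here, read from left to right, is a cheletropic loss of carbon monoxide from a cyclic ketone to a diene.

Read the reactant atom by atom. C9 carries O1 as a carbonyl group and is bonded to C2 and to C4. C2 and C4 are the two bridgeheads of a six-membered ring, and C9 spans them as a one-atom bridge. The ring also holds C3, C5 and two methylene groups, with a double bond between C3 and C5. C5 bears the methoxy group, and C3 bears the aldehyde group. C3 is bonded to C4, and C5 is bonded to C2.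

Now read across the arrow. Two bonds break, C4-C9 and C2-C9, and C9 leaves with O1 as carbon monoxide. The six ring atoms remain. In that ring C4-C3 rises to a double bond, C5-C2 rises to a double bond, and C3-C5 drops to a single bond, while outside it C9-O1 rises to a triple bond. In the product C5 still bears the methoxy group and C3 still bears the aldehyde group.

Here is the forecaster's line of thought. The forecaster reasoned that a conjugated ring and a very stable carbon monoxide would make the step strongly favourable. It concluded that this should bring the barrier down. The two bonds were not expected to break in step. The forecaster pictured partial positive charge on the bridgehead with the bond further gone. A positive charge on C4 should spread over C3 and C5 and reach the methoxy group. A positive charge on C2 would end up on the carbon with the aldehyde group, and the forecaster judged that unfavourable. The forecaster concluded that C4-C9 would be the stretched bond at the transition state and that C2-C9 would lag. It reasoned that so favourable a step should reach its transition state early, with the ring still bicyclic and only one bond loosened.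

Now we can turn to the calculation, which starts from the same structures. What follows is electronic energy at B3LYP-D3(BJ)/def2-TZVP on geometries from B3LYP-D3(BJ)/def2-SVP in the gas phase wherever nothing else is named, with each barrier counted from the minimum at the reactant end of the path.

The balance between the two ends of the step comes out as a reaction energy of 4.5 kcal/mol in electronic energy between the minima at the two ends of the path at B3LYP-D3(BJ)/def2-TZVP//B3LYP-D3(BJ)/def2-SVP in the gas phase. The forecaster's guess that the step would be strongly favourable does not hold in electronic energy at this level. The climb in this step is a barrier in electronic energy above the minimum at the reactant end of the path at B3LYP-D3(BJ)/def2-TZVP//B3LYP-D3(BJ)/def2-SVP in the gas phase that comes to 31.9 kcal/mol. The blind forecast of 12.0 kcal/mol for the barrier in electronic energy above the minimum at the reactant end of the path at B3LYP-D3(BJ)/def2-TZVP//B3LYP-D3(BJ)/def2-SVP in the gas phase was 19.9 kcal/mol too low.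

Next comes the geometry, one breaking bond at a time. The optimised structures hold C4-C9 at 1.54 Å at the reactant end of the path and C4-C9 at 1.94 Å at the transition state. The forecast of 2.10 Å for C4-C9 was 0.16 Å too long.

Now look at the other bridgehead, where the path runs through C2-C9 at 1.56 Å at the reactant end of the path and C2-C9 at 2.37 Å at the transition state. The forecast of 1.70 Å for C2-C9 was 0.67 Å too short.

Lengths are one measure, and a second one helps here: by bond order is meant the Wiberg bond order in the IAO basis, by charge the IAO charge, at B3LYP-D3(BJ)/def2-SVP. The two breaking bonds stand at a bond order of 0.48 for C4-C9 at the transition state and a bond order of 0.26 for C2-C9. The ring has moved as well, with a bond order of 1.29 for C4-C3, a bond order of 1.44 for C5-C2 and a bond order of 1.22 for C3-C5. The departing carbonyl group shows a bond order of 2.26 for C9-O1.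

That leaves the shape of the path and the look of the transition state. The path runs in one stage. As for the sequence, along the path C4-C9 lags behind C2-C9. In terms of progress, C4-C9 stands at 48% of its change in bond order at the transition state, while C2-C9 stands at 72% of its change in bond order. The forecaster's guess that C4-C9 would lead and C2-C9 would lag does not hold. Counting both bonds, the two breaking bonds have made 60% of their change in bond order on average. The blind forecast that the transition state would be early does not hold: the saddle point is central.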